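Student: How close can somebody come to the transition state of this nitrile-to-isonitrile shift when only the drawings are at hand?

Let us begin with what the forecaster could see, and what not. It had the reaction `O[CH2:2][C:5]#[N:1]>>O[CH2:2][N+:1]#[C-:5]`, with the reactant `N#CCO` and the product `[C-]#[N+]CO`. It was also told which bonds change, and at which level and in which medium the answer would be counted. It saw no energy, no distance and no bond order from the calculation.

The drawings themselves say a good deal. C2 is a methylene carbon that bears the hydroxyl group. In the reactant C2 is bonded to C5, the carbon of the cyano group, and C5 is triply bonded to N1. In the product C2 is bonded to N1, the triple bond is still drawn, N1 carries a formal positive charge and C5 a formal negative one. Two bonds change: C2-N1 forms, and C2-C5 breaks. The three reacting atoms make a ring of three atoms at the saddle point.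

Now the forecast. The forecaster pictured C2 sliding across the cyano unit while bound to both of its ends at once. It reasoned that such a bridged arrangement should be costly for the migrating carbon, so it expected a large barrier. The forecaster thought that the hydroxyl group on C2 would push this barrier a little above that of a plain alkyl nitrile. The forecaster judged the nitrile to be the more stable isomer, since the product would carry a separation of charge. It therefore expected a step that costs energy, and it expected the transition state to lie toward the product side. For the geometry, the forecaster assumed that the bridge would be close to symmetric in its distances. It guessed that the forming bond would be only marginally longer than the breaking one.

Then the calculation, geometry first. The reactant end of the path has a C2-C5 distance of 1.48 Å at the reactant end of the path, and the other end has a C2-N1 distance of 1.43 Å at the product end of the path. Between them the calculation finds a saddle point with lengths of 1.99 Å for C2-N1 and 1.90 Å for C2-C5 at the transition state. It has a single imaginary frequency of 463i cm-1, and along the path the bonds change in one stage.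

How far have the bonds changed at that point? A word on terms is needed here: by bond order is meant the Wiberg bond order in the IAO basis, by charge the IAO charge, at B3LYP-D3(BJ)/def2-SVP. The calculation gives C2-N1 with a bond order of 0.34 at the transition state and C2-C5 with a bond order of 0.48. Counted as progress, the two forming and breaking bonds have made 44% of their change in bond order on average.

Only now does the question of height come up, and it needs a convention: the level is ωB97M-V/def2-TZVP//B3LYP-D3(BJ)/def2-SVP in the gas phase and the energies are given in electronic energy, unless something else is named; a barrier is counted from the minimum at the reactant end of the path. The calculation gives a 51.5 kcal/mol barrier in electronic energy above the minimum at the reactant end of the path at ωB97M-V/def2-TZVP//B3LYP-D3(BJ)/def2-SVP in the gas phase. For the step as a whole it gives a reaction energy of 16.4 kcal/mol in electronic energy between the minima at the two ends of the path at ωB97M-V/def2-TZVP//B3LYP-D3(BJ)/def2-SVP in the gas phase.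

What remains is to go through the guesses one by one. On the height of the climb, the blind forecast of 60.0 kcal/mol for the barrier in electronic energy above the minimum at the reactant end of the path at ωB97M-V/def2-TZVP//B3LYP-D3(BJ)/def2-SVP in the gas phase came out 8.5 kcal/mol too high. On the forming bond, the blind forecast of 1.87 Å for C2-N1 at the transition state came out 0.12 Å too short, which counts as a hit. On the breaking bond, the forecast of 1.84 Å for C2-C5 came out 0.06 Å too short, which counts as a hit. On the place of the saddle point along the path, the blind forecast that the transition state would be late does not hold: this is a central transition state.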